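Let us start with what sits on the reacting atoms in `C[N:6]=[N+:7]=[N-:8].CS(=O)(=O)/[CH:9]=[CH:3]/C>>CS(=O)(=O)[C@@H:9]1[N:8]=[N:7][N:6](C)[C@H:3]1C`. On the left, N6 carries the methyl group, N7 is the middle nitrogen and N8 is the bare end of the chain. In the other molecule, C9 carries the sulfonyl group with its own methyl, and C3 carries a methyl group and a hydrogen. Two bonds must form, N6-C3 and N8-C9. C3-C9 drops to a single bond, and so does N6-N7. The drawn product has a ring of five atoms.

The step drawn here, read from left to right, is a 1,3-dipolar cycloaddition of an azide to an alkene.

From the structures alone, one would expect the azide to be a sluggish partner. The forecaster reasoned that the sulfonyl group would ease the barrier slightly. For the overall energy, one would expect a step that runs downhill, because two sigma bonds should replace one pi bond of the alkene and one of the azide. The forecaster judged that the new ring would pay some of that back.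

Before we write any number, we agree on one line: the setting, unless another is named: electronic energy, ωB97M-V/def2-TZVP//B3LYP-D3(BJ)/def2-SVP, the gas phase, with a barrier measured from the separated molecules. How high is the saddle point, then? The calculation gives a barrier of 15.9 kcal/mol in electronic energy above the separated molecules at ωB97M-V/def2-TZVP//B3LYP-D3(BJ)/def2-SVP in the gas phase. On the height of the climb, the blind forecast of 19.0 kcal/mol for the barrier in electronic energy above the separated molecules at ωB97M-V/def2-TZVP//B3LYP-D3(BJ)/def2-SVP in the gas phase lies 3.1 kcal/mol over the calculated value.

That bare value is where we start. We keep the same saddle point and now change the kind of energy. The next entry on our board is a barrier of 17.2 kcal/mol in electronic energy with zero-point energy above the separated molecules at ωB97M-V/def2-TZVP//B3LYP-D3(BJ)/def2-SVP in the gas phase. Beside it we write a barrier of 16.5 kcal/mol in enthalpy above the separated molecules at ωB97M-V/def2-TZVP//B3LYP-D3(BJ)/def2-SVP in the gas phase.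

The free energy of activation is the free energy of the saddle point minus that of the starting molecules, and it is the quantity that enters the rate constant in transition state theory. Here we find a barrier of 30.1 kcal/mol in free energy (harmonic, 1 atm) above the separated molecules at ωB97M-V/def2-TZVP//B3LYP-D3(BJ)/def2-SVP in the gas phase. Its neighbour on the board is a barrier of 30.6 kcal/mol in free energy (low modes after Grimme, 1 atm) above the separated molecules at ωB97M-V/def2-TZVP//B3LYP-D3(BJ)/def2-SVP in the gas phase. The standard state is our next switch, and it brings a barrier of 28.3 kcal/mol in free energy (harmonic, 1 M) above the separated molecules at ωB97M-V/def2-TZVP//B3LYP-D3(BJ)/def2-SVP in the gas phase. We close this column with a barrier of 28.7 kcal/mol in free energy (low modes after Grimme, 1 M) above the separated molecules at ωB97M-V/def2-TZVP//B3LYP-D3(BJ)/def2-SVP in the gas phase.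

Now we hold the geometries fixed and swap the method on top of them. On the geometries optimised at B3LYP-D3(BJ)/def2-SVP, the saddle point's and those of the minima on both sides, the barrier in electronic energy above the separated molecules in the gas phase comes to 9.4 kcal/mol at B3LYP-D3(BJ)/def2-SVP, 9.4 kcal/mol at B3LYP-D3(BJ)/6-31G(d), 18.0 kcal/mol at M06-2X/def2-TZVP, 15.3 kcal/mol at ωB97X-D/6-311+G(d,p) and 15.9 kcal/mol at ωB97M-V/def2-TZVP. We take the shifts one line at a time. From B3LYP-D3(BJ)/def2-SVP to M06-2X/def2-TZVP//B3LYP-D3(BJ)/def2-SVP the barrier, counted from the separated molecules, rises by 8.6 kcal/mol; both barriers are in electronic energy in the gas phase. On the next line, from B3LYP-D3(BJ)/def2-SVP to ωB97X-D/6-311+G(d,p)//B3LYP-D3(BJ)/def2-SVP the barrier, counted from the separated molecules, rises by 5.9 kcal/mol; both barriers are in electronic energy in the gas phase. And on the third, from B3LYP-D3(BJ)/def2-SVP to B3LYP-D3(BJ)/6-31G(d)//B3LYP-D3(BJ)/def2-SVP the barrier, counted from the separated molecules, moves by 0.0 kcal/mol: the two values count as about the same; both barriers are in electronic energy in the gas phase.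

Where does the step lead? The path ends with a -22.5 kcal/mol reaction energy in electronic energy between the minima at the two ends of the path at B3LYP-D3(BJ)/def2-SVP in the gas phase. We also note a -25.9 kcal/mol reaction energy in electronic energy between the minima at the two ends of the path at ωB97M-V/def2-TZVP//B3LYP-D3(BJ)/def2-SVP in the gas phase. The two sides give a -32.6 kcal/mol reaction energy in electronic energy between the separate, relaxed molecules of the two sides at ωB97M-V/def2-TZVP//B3LYP-D3(BJ)/def2-SVP in the gas phase. The blind forecast of -31.0 kcal/mol for the reaction energy in electronic energy between the separate, relaxed molecules of the two sides at ωB97M-V/def2-TZVP//B3LYP-D3(BJ)/def2-SVP in the gas phase lies 1.6 kcal/mol over the calculated value and counts as a hit.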